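The structures in `c1ccc([N+:6](=[CH2:8])[O-:7])cc1.COC(=O)O[CH:5]=[CH2:2]>>COC(=O)O[C@@H:5]1[CH2:8][N:6](c2ccccc2)[O:7][CH2:2]1` put a phenyl group on N6, which stands between the methylene carbon C8 and the oxygen O7 with its formal negative charge. On the alkene, C5 carries the methoxycarbonyloxy group through an oxygen atom, and C2 is a bare methylene end.

As drawn, from left to right, this step is a 1,3-dipolar cycloaddition of a nitrone to an alkene.

Two bonds form, C8-C5 and O7-C2, and the drawn product has a ring of five atoms with N6 in it. C8-N6 and C5-C2 each drop to a single bond.

The forecaster judged both partners to be fairly ordinary in electronic terms. It reasoned that the phenyl group on nitrogen would delocalize somewhat without strongly activating the nitrone. The oxygen on the alkene should raise its filled orbital and give a modest acceleration, and the acyl group should pull some density back. The barrier was therefore expected to be that of a roughly synchronous path with a weakly donor-substituted alkene, somewhat under the barrier of a bare alkene. For the reaction energy, the forecaster reasoned that two pi bonds would give way to two sigma bonds. It argued that the reaction should be well exothermic, and that the lost conjugation with the phenyl group should temper this slightly.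

How high does the saddle point stand? Throughout, the level is ωB97M-V/def2-TZVP//B3LYP-D3(BJ)/def2-SVP in the gas phase, the energies are given in electronic energy and a barrier is counted from the separated molecules, unless something else is named. On that footing the step faces a barrier that comes to 10.7 kcal/mol above the separated molecules, in electronic energy at ωB97M-V/def2-TZVP//B3LYP-D3(BJ)/def2-SVP in the gas phase. The blind forecast of 15.0 kcal/mol for the barrier in electronic energy above the separated molecules at ωB97M-V/def2-TZVP//B3LYP-D3(BJ)/def2-SVP in the gas phase was 4.3 kcal/mol too high.

The same saddle point carries other numbers once the vibrations enter. Zero-point energy gives a barrier that comes to 12.2 kcal/mol above the separated molecules, in electronic energy with zero-point energy at ωB97M-V/def2-TZVP//B3LYP-D3(BJ)/def2-SVP in the gas phase. Enthalpy comes next, with a barrier that comes to 11.5 kcal/mol above the separated molecules, in enthalpy at ωB97M-V/def2-TZVP//B3LYP-D3(BJ)/def2-SVP in the gas phase. Free energy brings a barrier that comes to 25.2 kcal/mol above the separated molecules, in free energy (harmonic, 1 atm) at ωB97M-V/def2-TZVP//B3LYP-D3(BJ)/def2-SVP in the gas phase.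

The treatment of low modes after Grimme gives each vibration an entropy lying between that of a harmonic oscillator and that of a free rotor, closer to the rotor the softer the vibration, while zero-point energy and enthalpy stay harmonic. This treatment yields a barrier that comes to 26.3 kcal/mol above the separated molecules, in free energy (low modes after Grimme, 1 atm) at ωB97M-V/def2-TZVP//B3LYP-D3(BJ)/def2-SVP in the gas phase.

The standard state is the remaining choice. The harmonic treatment then gives a barrier that comes to 23.3 kcal/mol above the separated molecules, in free energy (harmonic, 1 M) at ωB97M-V/def2-TZVP//B3LYP-D3(BJ)/def2-SVP in the gas phase. The treatment of low modes gives a barrier that comes to 24.4 kcal/mol above the separated molecules, in free energy (low modes after Grimme, 1 M) at ωB97M-V/def2-TZVP//B3LYP-D3(BJ)/def2-SVP in the gas phase.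

The method used for the energy can also change while the geometries stay as they are: the barrier in electronic energy above the separated molecules in the gas phase, always with the saddle point and the minima on both sides as optimised at B3LYP-D3(BJ)/def2-SVP, comes to 4.9 kcal/mol at B3LYP-D3(BJ)/def2-SVP, 11.9 kcal/mol at B3LYP/6-31G(d), 4.6 kcal/mol at B3LYP-D3(BJ)/6-31G(d), 10.9 kcal/mol at ωB97X-D/6-311+G(d,p) and 10.7 kcal/mol at ωB97M-V/def2-TZVP. The comparison with the geometry's own level runs through the methods in turn. Set against B3LYP-D3(BJ)/def2-SVP, B3LYP/6-31G(d)//B3LYP-D3(BJ)/def2-SVP raises the barrier, counted from the separated molecules, by 7.0 kcal/mol; both barriers are in electronic energy in the gas phase. Set against B3LYP-D3(BJ)/def2-SVP, B3LYP-D3(BJ)/6-31G(d)//B3LYP-D3(BJ)/def2-SVP moves the barrier, counted from the separated molecules, by 0.3 kcal/mol: the two values count as about the same; both barriers are in electronic energy in the gas phase. Set against B3LYP-D3(BJ)/def2-SVP, ωB97X-D/6-311+G(d,p)//B3LYP-D3(BJ)/def2-SVP raises the barrier, counted from the separated molecules, by 6.0 kcal/mol; both barriers are in electronic energy in the gas phase.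

The path leads on to the ring of the product. The calculation finds a reaction energy that comes to -27.0 kcal/mol between the minima at the two ends of the path, in electronic energy at B3LYP-D3(BJ)/def2-SVP in the gas phase. It also has a reaction energy that comes to -32.6 kcal/mol between the minima at the two ends of the path, in electronic energy at ωB97M-V/def2-TZVP//B3LYP-D3(BJ)/def2-SVP in the gas phase. The step further shows a reaction energy that comes to -39.2 kcal/mol between the separate, relaxed molecules of the two sides, in electronic energy at ωB97M-V/def2-TZVP//B3LYP-D3(BJ)/def2-SVP in the gas phase. The blind forecast of -26.0 kcal/mol for the reaction energy in electronic energy between the separate, relaxed molecules of the two sides at ωB97M-V/def2-TZVP//B3LYP-D3(BJ)/def2-SVP in the gas phase was 13.2 kcal/mol too high. The transition state computed for this step is the exo one.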